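`CN1[CH2:3][C:1](Br)=[C:9](C)[CH2:8]1>>Cn1[cH:3][c:1](Br)[c:9](C)[cH:8]1.[H][H]`

`CN1[CH2:3][C:1](c2ccc([N+](=O)[O-])cc2)=[C:9](C)[CH2:8]1>>Cn1[cH:3][c:1](-c2ccc([N+](=O)[O-])cc2)[c:9](C)[cH:8]1.[H][H]`

Each of the two reactions drawn here, read from left to right, is a loss of dihydrogen from a five-membered ring (a 1,4-elimination across the ring).

Both the bromo member and the 4-nitrophenyl member start from the same skeleton: a five-membered ring of one nitrogen and four carbons, a dihydropyrrole with a methyl group on the nitrogen. Going round the ring from that nitrogen, the atoms run C3, C1, C9, C8 and back to the nitrogen. C3 and C8 are the two ring methylene carbons, each bonded to the nitrogen. C1 and C9 carry the ring's one double bond, and C9 bears a second methyl group.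

The same atoms react in both members. H3 leaves C3 and H8 leaves C8, so the bonds H3-C3 and C8-H8 break, and the new bond H3-H8 forms between those two hydrogens. In the ring, C1-C9 drops to a single bond, while C3-C1 and C9-C8 each rise to a double bond.

The one group that changes stands on C1. In the bromo member C1 bears a bromine atom; in the 4-nitrophenyl member it bears a benzene ring with a nitro group on the carbon opposite the point of attachment. C1 sits directly next to C3, which loses H3, and two bonds from C8, through C9. Each member gives dihydrogen and a pyrrole that keeps the methyl group on nitrogen, the methyl group on C9 and its own group on C1.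

Both members' barriers are counted from the reactant at its lowest located minimum; which barrier is the lower is said only for gaps over 1.0 kcal/mol; all barriers here are electronic energies in the gas phase; no structure is optimised anew for either level: the geometries are those of B3LYP-D3(BJ)/def2-SVP. At M06-2X/def2-TZVP the calculation gives 51.1 kcal/mol for the bromo member and 48.7 kcal/mol for the 4-nitrophenyl member, a gap of 2.4 kcal/mol with the 4-nitrophenyl member as the lower. At ωB97M-V/def2-TZVP, the bromo member has a barrier of 50.1 kcal/mol and the 4-nitrophenyl member one of 47.9 kcal/mol; between the two lies a gap of 2.2 kcal/mol, the 4-nitrophenyl member being the lower. Going from M06-2X/def2-TZVP to ωB97M-V/def2-TZVP, the barrier of the bromo member moves by -1.0 kcal/mol, that of the 4-nitrophenyl member by -0.8 kcal/mol; the 4-nitrophenyl member's barrier less the bromo member's makes a gap of -2.4 kcal/mol before the change and of -2.2 kcal/mol after, a move of 0.2 kcal/mol. Taking the counted pairs of the class together, 213 pairs of 178 reactions, a gap moves by 0.1 kcal/mol in the median where a barrier moves by 1.1 kcal/mol (sizes alone), and by 0.2 kcal/mol or less in eight pairs of ten; where the gap is called at M06-2X/def2-TZVP, in 75 pairs, the order holds at ωB97M-V/def2-TZVP in 65, turns in none and is too close to call in 10; this pair is among those counted. Where a further pair of the class comes in, the gap at M06-2X/def2-TZVP stands for the gap at ωB97M-V/def2-TZVP, give or take 0.2 kcal/mol in eight cases of ten; a barrier by itself moves by 1.1 kcal/mol in the median, at least twice as far as a gap (0.1 kcal/mol); what is counted is what the change of level does to a pair's gap, not the error of either level. The gap of this pair moves by 0.2 kcal/mol, which lies within the 0.2 kcal/mol that covers eight cases of ten; the order of the two holds, with the 4-nitrophenyl member the lower at M06-2X/def2-TZVP as at ωB97M-V/def2-TZVP.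

How often such an estimate holds was counted on some computed cases of the class; for further cases it may hold less often.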